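`CCC[CH2:4][OH:6].Clc1ccccc1[CH:5]=[O:3]`

Look first at the two molecules as drawn. In one, C4 stands at the end of a four-carbon chain. It carries O6, O6 carries H6, and C4 also holds H4. In the other, C5 is a carbonyl carbon, double-bonded to O3 and joined to a benzene ring, and the neighbouring ring carbon bears a chlorine atom. Write the reaction out and you have `CCC[CH2:4][OH:6].Clc1ccccc1[CH:5]=[O:3]>>CCC[CH:4]=[O:6].Clc1ccccc1[CH2:5][OH:3]`.

As drawn, from left to right, this step is an uncatalysed transfer of two hydrogens from an alcohol to a carbonyl group.

What has to change? Two bonds form, H4-C5 and H6-O3, and two break, H4-C4 and O6-H6. C4-O6 rises to a double bond, and C5-O3 drops to a single bond.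

The saddle point and the minima on both sides were optimised at B3LYP-D3(BJ)/def2-SVP. Every other level you meet today is a single point on those geometries. So you have two questions. How high is the barrier at each level? And what is the reaction energy at each?

One convention before any energy: the setting, unless another is named: electronic energy, B3LYP-D3(BJ)/def2-SVP, the gas phase, with a barrier measured from the separated molecules.

Begin at the geometry's own level, where the calculation has a 16.5 kcal/mol barrier at B3LYP-D3(BJ)/def2-SVP in the gas phase, in electronic energy, above the separated molecules. Remove the dispersion term and you meet a 25.4 kcal/mol barrier at B3LYP/def2-SVP//B3LYP-D3(BJ)/def2-SVP in the gas phase, in electronic energy, above the separated molecules. Restore that term and swap the basis set, and you find a 20.2 kcal/mol barrier at B3LYP-D3(BJ)/6-31G(d)//B3LYP-D3(BJ)/def2-SVP in the gas phase, in electronic energy, above the separated molecules. Now take a new functional with a new basis set: the structures carry a 23.5 kcal/mol barrier at M06-2X/6-311+G(d,p)//B3LYP-D3(BJ)/def2-SVP in the gas phase, in electronic energy, above the separated molecules. The next level brings a 23.8 kcal/mol barrier at ωB97X-D/def2-TZVP//B3LYP-D3(BJ)/def2-SVP in the gas phase, in electronic energy, above the separated molecules. The final one brings a 24.7 kcal/mol barrier at ωB97M-V/def2-TZVP//B3LYP-D3(BJ)/def2-SVP in the gas phase, in electronic energy, above the separated molecules.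

And the two sides of the reaction? The geometry's own level yields a 0.9 kcal/mol reaction energy at B3LYP-D3(BJ)/def2-SVP in the gas phase, in electronic energy, between the separate, relaxed molecules of the two sides. Remove the dispersion term and you read a 1.1 kcal/mol reaction energy at B3LYP/def2-SVP//B3LYP-D3(BJ)/def2-SVP in the gas phase, in electronic energy, between the separate, relaxed molecules of the two sides. The swapped basis set yields a 1.3 kcal/mol reaction energy at B3LYP-D3(BJ)/6-31G(d)//B3LYP-D3(BJ)/def2-SVP in the gas phase, in electronic energy, between the separate, relaxed molecules of the two sides. Taking the remaining levels in turn, you find a -0.5 kcal/mol reaction energy at M06-2X/6-311+G(d,p)//B3LYP-D3(BJ)/def2-SVP in the gas phase, in electronic energy, between the separate, relaxed molecules of the two sides. After it comes a 0.0 kcal/mol reaction energy at ωB97X-D/def2-TZVP//B3LYP-D3(BJ)/def2-SVP in the gas phase, in electronic energy, between the separate, relaxed molecules of the two sides. The final level yields a -0.4 kcal/mol reaction energy at ωB97M-V/def2-TZVP//B3LYP-D3(BJ)/def2-SVP in the gas phase, in electronic energy, between the separate, relaxed molecules of the two sides.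

Now set each barrier against the geometry's own level, in the same order. Start with the dispersion term: at B3LYP-D3(BJ)/def2-SVP, in electronic energy, the D3(BJ) dispersion term lowers the barrier, counted from the separated molecules, by 8.9 kcal/mol. For the swapped basis set, from B3LYP-D3(BJ)/def2-SVP to B3LYP-D3(BJ)/6-31G(d)//B3LYP-D3(BJ)/def2-SVP the barrier, counted from the separated molecules, rises by 3.7 kcal/mol; both barriers are in electronic energy in the gas phase. Turning to the new functional and basis set, from B3LYP-D3(BJ)/def2-SVP to M06-2X/6-311+G(d,p)//B3LYP-D3(BJ)/def2-SVP the barrier, counted from the separated molecules, rises by 7.0 kcal/mol; both barriers are in electronic energy in the gas phase. What of the next level? Here, from B3LYP-D3(BJ)/def2-SVP to ωB97X-D/def2-TZVP//B3LYP-D3(BJ)/def2-SVP the barrier, counted from the separated molecules, rises by 7.3 kcal/mol; both barriers are in electronic energy in the gas phase. And the final one? Here, from B3LYP-D3(BJ)/def2-SVP to ωB97M-V/def2-TZVP//B3LYP-D3(BJ)/def2-SVP the barrier, counted from the separated molecules, rises by 8.2 kcal/mol; both barriers are in electronic energy in the gas phase.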